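Question: for the ring opening `C[CH:2]1N[CH:4]=[N:8][NH:6][NH:9]1>>[H]/[N:6]=[N:8]/[CH2:4]N/[C:2](C)=[N:9]\[H]`, what did a forecast made from the structures alone say about the barrier, the two bonds to H2 and the position of the transition state, and what does the calculation give?

The forecaster could see the reactant `C[CH:2]1N[CH:4]=[N:8][NH:6][NH:9]1`, the product `[H]/[N:9]=[C:2](/C)N[CH2:4]/[N:8]=[N:6]/[H]`, the list of bonds that change, the level and the medium. It saw no energy, no length and no bond order. The drawn structures say this much. In the reactant H2 sits on C2, which also carries the methyl group and is bonded to N9. N9 is bonded to N6, N6 to N8, and N8 is double-bonded to C4. Between reactant and product C2-H2 breaks, C4-H2 forms and N6-N9 breaks, so the ring opens to a chain. C2-N9 rises to a double bond, N8-N6 rises to a double bond, and C4-N8 drops to a single bond. The reacting atoms form a ring of six at the transition state.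

The forecaster reasoned that the nitrogen-nitrogen single bond to be broken should be weak. It thought that two new double bonds would repay this loss, so that the product should lie below the reactant. The forecaster argued that the methyl group and the ring nitrogen on the carbon giving up its hydrogen would help the new double bond there. The forecaster judged that a hydrogen handed from one carbon to another should nevertheless carry a cost of partly broken bonds, and from this balance it guessed its barrier. For the geometry it expected the breaking bond to hydrogen to be stretched and the forming one to be the longer of the two. The forecaster concluded that the transition state should be central.

Now the calculation, beginning with the geometry. The saddle point shows 1.64 Å for C4-H2 and 1.24 Å for C2-H2 and 2.47 Å for N6-N9 at the transition state. A word on definitions comes next: by bond order is meant the Wiberg bond order in the IAO basis, by charge the IAO charge, at B3LYP-D3(BJ)/def2-SVP on the data set's geometries. For the two bonds to hydrogen the calculation gives a bond order of 0.59 for C2-H2 at the transition state and a bond order of 0.26 for C4-H2. For the bond between the two nitrogen atoms it gives a bond order of 0.31 for N6-N9. On how far each has changed: N6-N9 stands at 69% of its change in bond order, and C2-H2 stands at 36% of its change in bond order. For the forming bond, C4-H2 stands at 28% of its change in bond order. Over all three, on average the three forming and breaking bonds stand at 44% of their change in bond order.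

The energies need their convention: unless something else is named, an energy here is an electronic energy at B3LYP-D3/TZVP in the gas phase, and a barrier is counted from the reactant as the data set optimised it on its own. Bond orders and charges are ours, at B3LYP-D3(BJ)/def2-SVP on the geometries of the RGD1 data set; the energies are that set's own, at B3LYP-D3/TZVP; the set assigned the saddle point to this reaction with a trained classifier, and it reports no path followed from it at a DFT level. The calculation gives a barrier of 67.1 kcal/mol in electronic energy at B3LYP-D3/TZVP in the gas phase (above the reactant as the data set optimised it on its own). Between the two sides it gives a -11.2 kcal/mol reaction energy in electronic energy at B3LYP-D3/TZVP in the gas phase (between the molecules of the two sides, each as the data set optimised it on its own). For the back reaction it gives a reverse barrier in electronic energy at B3LYP-D3/TZVP in the gas phase (above the product as the data set optimised it on its own) that comes to 78.3 kcal/mol.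

The verdicts come item by item. On the barrier: the blind forecast of 31.0 kcal/mol for the barrier in electronic energy at B3LYP-D3/TZVP in the gas phase (above the reactant as the data set optimised it on its own) was 36.1 kcal/mol too low. On the forming bond to hydrogen: the blind forecast of 1.45 Å for C4-H2 at the transition state was 0.19 Å too short. On the breaking bond to hydrogen: the forecast of 1.33 Å for C2-H2 was 0.09 Å too long, which counts as a hit. On the position of the saddle point: the blind forecast that the transition state would be central holds: the saddle point is central.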